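Here is today's step; look at it closely: `Clc1cccc([C@@H:3]([CH3:4])[O:9][CH:7]=[O:1])c1>>Clc1cccc([CH:3]=[CH2:4])c1.[O:9]=[CH:7][OH:1]`.

The forecaster pictured six atoms moving in one ring. O1 would take H4 from C4 in that ring, and C3-O9 would break during the same motion. As drawn, from left to right, this step is an ester pyrolysis (syn elimination of an acid from a carboxylic or carbonic ester).

Now read the drawing with me. What is joined to what? C3 carries the chlorinated benzene ring, the methyl carbon C4 and the oxygen O9. The chlorine sits meta to C3. O9 is joined to C7, and C7 carries O1 by a double bond. What has to change? H4-O1 forms, H4-C4 breaks and C3-O9 breaks. C4-C3 rises to a double bond, O9-C7 rises to a double bond, and C7-O1 drops to a single bond. The right side of the arrow therefore shows a vinyl-substituted ring and formic acid.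

How hard should this be? The forecaster reasoned that the benzylic carbon C3 could stabilise positive charge as O9 left. It expected the ring to bring the barrier somewhat under that of a simple alkyl formate. It thought the meta chlorine would work slightly the other way, with a small effect.

Where should H4 sit at the top of the pass? The forecaster expected it roughly midway between C4 and O1. It reasoned that the early departure of the leaving group would pull H4 somewhat past the midpoint, toward O1. H4-O1 should therefore come out a little shorter than H4-C4, with both stretched beyond normal bonds. What about the look of the whole transition state? The forecaster judged that a stretched but unbroken C3-O9 bond and a C4-C3 bond shortening toward a double bond would mean a central transition state.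

Now turn to the calculation, and begin with the convention. Energies are given in free energy (harmonic, 1 atm) at ωB97X-D/def2-SVP//B3LYP-D3(BJ)/def2-SVP in the gas phase, unless something else is named, and a barrier is counted from the reactant at its lowest located minimum. How high is the pass? For this step the calculation gives a barrier of 45.9 kcal/mol in free energy (harmonic, 1 atm) above the reactant at its lowest located minimum at ωB97X-D/def2-SVP//B3LYP-D3(BJ)/def2-SVP in the gas phase. The blind forecast of 42.0 kcal/mol for the barrier in free energy (harmonic, 1 atm) above the reactant at its lowest located minimum at ωB97X-D/def2-SVP//B3LYP-D3(BJ)/def2-SVP in the gas phase lies 3.9 kcal/mol under the calculated value. And the balance between the two sides? Here you have a 7.6 kcal/mol reaction energy in free energy (harmonic, 1 atm) between the separate, relaxed molecules of the two sides at ωB97X-D/def2-SVP//B3LYP-D3(BJ)/def2-SVP in the gas phase.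

Next, follow the hydrogen, beginning on the carbon side. You start from an H4-C4 distance of 1.10 Å at the reactant end of the path and arrive at an H4-C4 distance of 1.26 Å at the transition state. The forecast of 1.35 Å for H4-C4 is 0.09 Å longer than the calculated value and counts as a hit. Cross over to the oxygen side. The path ends with an H4-O1 distance of 0.98 Å at the product end of the path, and the optimised saddle point has an H4-O1 distance of 1.40 Å at the transition state. The forecast of 1.25 Å for H4-O1 is 0.15 Å shorter than the calculated value. The guess that H4 would sit past the midpoint, with H4-O1 shorter than H4-C4, does not hold: H4 is still nearer C4.

What about the bond to O9? Set a C3-O9 distance of 1.46 Å at the reactant end of the path beside a C3-O9 distance of 2.17 Å at the transition state. Now ask what actually moves as the system crosses the saddle point. The calculation finds a single imaginary frequency of 1077i cm-1. Of the stretching of the three forming and breaking bonds in the imaginary mode, H4-O1 makes up 55%, and of the stretching of the three forming and breaking bonds in the imaginary mode, C3-O9 makes up 2%.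

Bond orders come next, and you will want the terms. By bond order is meant the Wiberg bond order in the IAO basis, by charge the IAO charge, at B3LYP-D3(BJ)/def2-SVP. The three bonds that form or break show a bond order of 0.30 for H4-O1 at the transition state, a bond order of 0.54 for H4-C4 and a bond order of 0.26 for C3-O9. The other bonds of the ring carry a bond order of 1.31 for C4-C3, a bond order of 1.50 for O9-C7 and a bond order of 1.46 for C7-O1. Look at one oxygen's charge as well, and compare O9 with a charge of -0.34 e at the reactant end of the path with O9 with a charge of -0.50 e at the transition state.

So how far has each bond travelled? H4-O1 has made 37% of its change in bond order, H4-C4 has made 44% of its change in bond order, and C3-O9 has made 71% of its change in bond order. The three forming and breaking bonds have made 51% of their change in bond order on average, with a synchronicity of 0.80 at the transition state. The path runs in one stage. The blind forecast that the transition state would be central holds: the saddle point is central.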